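Bonds to make, read off `CC(=O)[N-:2]/[N+:1](C)=[N:9]/C.C[C:6](CC#N)=[CH2:4]>>CC(=O)[N:2]1[N:1](C)[N:9](C)[CH2:4][C@:6]1(C)CC#N`: N9-C4 and N2-C6, and none has to break outright. As drawn, from left to right, this step is a 1,3-dipolar cycloaddition of an azimine to an alkene.

The azimine is `C/[N:9]=[N+:1](\C)[N-:2]C(C)=O`, a chain of three nitrogens: N2, N1 and N9. N2 carries the acetyl group and the formal negative charge. N1, the middle nitrogen, carries a methyl group and the formal positive charge, and it is double-bonded to N9, which carries the other methyl group. The alkene is `[CH2:4]=[C:6](C)CC#N`. Its C4 is a methylene end with two hydrogens. Its C6 carries a methyl group and a cyanomethyl group, and the cyano group stands one carbon away from C6, off the double bond.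

The pairing of the ends is fixed by the drawing: N9 bonds to the methylene end C4, and N2, with its acetyl group, bonds to C6. N9-N1 drops to a single bond, and C4-C6 drops to a single bond. N1-N2 is drawn as a single bond in the azimine and in the product alike. At the saddle point the reacting atoms form a ring of five atoms, and the transition state is exo.

The product is `CC(=O)[N:2]1[N:1](C)[N:9](C)[CH2:4][C@:6]1(C)CC#N`. What is new in it is a saturated ring of three nitrogens and two carbons, with no formal charges left on the nitrogens. C6 now bears no hydrogen and is a stereocentre, drawn with one configuration. The cyano group is untouched.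

Both barriers are electronic energies in the gas phase, counted from the separated molecules, on geometries from B3LYP-D3(BJ)/def2-SVP. At M06-2X/def2-TZVP this step's barrier is 13.5 kcal/mol, at ωB97M-V/def2-TZVP 12.6 kcal/mol: a move by -0.9 kcal/mol. Over 162 steps of the class, computed alike, that change has a median of -0.6 kcal/mol; its middle eight tenths run from -1.4 kcal/mol to +0.2 kcal/mol: this step lies inside that span. A next step of this class computed alike: its barrier at M06-2X/def2-TZVP plus the class's median, give or take 0.8 kcal/mol, is what to expect at ωB97M-V/def2-TZVP: it held in eight of ten or more of these steps. This step's own sum, 12.9 kcal/mol, misses its barrier at ωB97M-V/def2-TZVP by 0.3 kcal/mol: within the allowance; taken as it is, the barrier at M06-2X/def2-TZVP misses that at ωB97M-V/def2-TZVP by 0.9 kcal/mol; this step is itself among the 162 steps counted.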